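Student: How high is the barrier of this step, and which number counts as "the barrier"?

Tutor: Look first at what sits on the reacting atoms. In `CC(C)[C:9]#[CH:3]` the isopropyl group stands on C9, and C3 carries one hydrogen. In `[CH2:5]=[N+:6]=[N-:1]` the carbon C5 is a methylene end bonded to N6, and N1 is the terminal nitrogen. The whole step is `[CH2:5]=[N+:6]=[N-:1].CC(C)[C:9]#[CH:3]>>CC(C)[C:9]1=[CH:3][N:1]=[N:6][CH2:5]1`. Two bonds form, C5-C9 and N1-C3, and the product `CC(C)[C:9]1=[CH:3][N:1]=[N:6][CH2:5]1` is a ring of five atoms with the isopropyl group on C9. C5-N6 drops to a single bond, and C3-C9 drops from a triple to a double bond. The step drawn here, read from left to right, is a 1,3-dipolar cycloaddition of a diazo compound to an alkyne.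

The forecaster reasoned that the isopropyl group was a weak electron donor of moderate size. It expected a small loss of reactivity in the alkyne and a small cost at the carbon bearing that group. It concluded that the barrier should be close to that of a generic addition of this dipole to an alkyne. The forecaster reasoned that two pi bonds were traded for two sigma bonds. The step should therefore be strongly exothermic.

Now to the energies. Energies are given in electronic energy at ωB97M-V/def2-TZVP//B3LYP-D3(BJ)/def2-SVP in the gas phase and a barrier is counted from the separated molecules, unless something else is named. The calculation starts us at a barrier that comes to 18.3 kcal/mol above the separated molecules, in electronic energy at ωB97M-V/def2-TZVP//B3LYP-D3(BJ)/def2-SVP in the gas phase. The blind forecast of 14.0 kcal/mol for the barrier in electronic energy above the separated molecules at ωB97M-V/def2-TZVP//B3LYP-D3(BJ)/def2-SVP in the gas phase came out 4.3 kcal/mol too low.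

Every figure in the next lines describes the same saddle point, and only the kind of energy changes. The first correction gives a barrier that comes to 19.8 kcal/mol above the separated molecules, in electronic energy with zero-point energy at ωB97M-V/def2-TZVP//B3LYP-D3(BJ)/def2-SVP in the gas phase. The enthalpy of activation is the difference in enthalpy between the transition state and the starting molecules, with vibrational and thermal energy included. That quantity comes to a barrier that comes to 19.0 kcal/mol above the separated molecules, in enthalpy at ωB97M-V/def2-TZVP//B3LYP-D3(BJ)/def2-SVP in the gas phase. Free energy brings in a barrier that comes to 30.8 kcal/mol above the separated molecules, in free energy (harmonic, 1 atm) at ωB97M-V/def2-TZVP//B3LYP-D3(BJ)/def2-SVP in the gas phase. Another treatment of the low modes gives a barrier that comes to 31.3 kcal/mol above the separated molecules, in free energy (low modes after Grimme, 1 atm) at ωB97M-V/def2-TZVP//B3LYP-D3(BJ)/def2-SVP in the gas phase. The standard state comes last, with a barrier that comes to 29.4 kcal/mol above the separated molecules, in free energy (low modes after Grimme, 1 M) at ωB97M-V/def2-TZVP//B3LYP-D3(BJ)/def2-SVP in the gas phase.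

The next question is where the count starts. Counted from the complex of the two partners the barrier in electronic energy at B3LYP-D3(BJ)/def2-SVP in the gas phase is 4.5 kcal/mol higher than counted from the separated molecules. One caution: in a basis of this size each partner borrows the other's basis functions once the two are close, which lowers the complex and the transition state by a few kcal/mol against the separated molecules (basis-set superposition). Now return to the energies we began with. From the complex we reach a barrier that comes to 21.5 kcal/mol above the complex of the two partners, in electronic energy at ωB97M-V/def2-TZVP//B3LYP-D3(BJ)/def2-SVP in the gas phase. The same zero gives a barrier that comes to 23.9 kcal/mol above the complex of the two partners, in free energy (low modes after Grimme, 1 M) at ωB97M-V/def2-TZVP//B3LYP-D3(BJ)/def2-SVP in the gas phase.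

Where does the step lead? The path shows a reaction energy of -49.7 kcal/mol between the minima at the two ends of the path, in electronic energy at B3LYP-D3(BJ)/def2-SVP in the gas phase. The same two minima have a reaction energy of -52.8 kcal/mol between the minima at the two ends of the path, in electronic energy at ωB97M-V/def2-TZVP//B3LYP-D3(BJ)/def2-SVP in the gas phase. The step also has a reaction energy of -56.0 kcal/mol between the separate, relaxed molecules of the two sides, in electronic energy at ωB97M-V/def2-TZVP//B3LYP-D3(BJ)/def2-SVP in the gas phase. The blind forecast of -50.0 kcal/mol for the reaction energy in electronic energy between the separate, relaxed molecules of the two sides at ωB97M-V/def2-TZVP//B3LYP-D3(BJ)/def2-SVP in the gas phase came out 6.0 kcal/mol too high.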